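`C/[N:7]=[C:6](\C)[O:3][c:5]1ccccc1F>>C[N:7]([C:6](C)=[O:3])[c:5]1ccccc1F`

`Cc1cccc[c:5]1[O:3]/[C:6](C)=[N:7]/C>>Cc1cccc[c:5]1[N:7](C)[C:6](C)=[O:3]`

Taken from left to right as drawn, each of the two reactions is a Chapman rearrangement.

The fluoro member has a fluorine atom at the one ring position where the methyl member has a methyl group; that substituent is the single change between the two structures. On the left-hand side of each reaction, the benzene ring is bonded through C5 to O3, O3 is bonded to C6, and C6 carries a methyl group and a double bond to N7, which bears a methyl group of its own. On the right-hand side stands an amide in which N7 bears the ring, its methyl group and the acetyl unit made up of C6, O3 and the methyl group on C6. In both members, the right-hand side has the new bond C5-N7, and C5-O3 is lost. O3-C6 rises to a double bond, and C6-N7 drops to a single bond. On each side, the changed group sits on the ring carbon next to C5, an atom whose bonds change. That ring carbon stands two bonds from O3 on the left-hand side and two bonds from N7 on the right-hand side.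

The structures of reactants and products were optimised once, at B3LYP-D3(BJ)/def2-SVP, and both levels use them; two reaction energies within 1.0 kcal/mol of each other are too close to call; otherwise the more negative one is named as the lower; what is compared throughout is the electronic reaction energy in the gas phase; both reaction energies are defined alike: the difference between the reactant and the product, each at its lowest located minimum, with the left-hand side subtracted.

For the reaction energy at B3LYP-D3(BJ)/def2-SVP the calculation returns -21.9 kcal/mol for the fluoro member and -20.8 kcal/mol for the methyl member, so that the fluoro member lies 1.1 kcal/mol lower.

Taken at ωB97M-V/def2-TZVP, the reaction energy is -20.1 kcal/mol in the fluoro member's case and -19.4 kcal/mol in the methyl member's: too close to call, the difference being 0.7 kcal/mol.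

On paper, the methyl member's reaction forwards and the fluoro member's backwards add up to an exchange, whose energy is the methyl member's reaction energy less the fluoro member's.

From B3LYP-D3(BJ)/def2-SVP to ωB97M-V/def2-TZVP, +1.8 kcal/mol is the shift of the fluoro member's reaction energy and +1.4 kcal/mol that of the methyl member's; the difference between the two changes by 0.4 kcal/mol, from +1.1 kcal/mol to +0.7 kcal/mol.

Within the class (178 counted pairs from 132 reactions), 0.5 kcal/mol is the median size of a difference's change, 1.3 kcal/mol that of a reaction energy's shift; in eight pairs out of ten the change is 0.9 kcal/mol or less; ranking is possible at B3LYP-D3(BJ)/def2-SVP for 67 pairs: at ωB97M-V/def2-TZVP the ranking comes out the same in 48, opposite in none, too close to call in 19; this pair was itself counted for the class.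

In the case of one more pair from this class, carry the difference at B3LYP-D3(BJ)/def2-SVP over unchanged; eight times out of ten the difference at ωB97M-V/def2-TZVP lies within 0.9 kcal/mol of that; the lower member stays the lower in 48 of 67 pairs that can be ranked; for a single reaction energy the median shift is 1.3 kcal/mol: at least twice a difference's 0.5 kcal/mol; what is measured is the change of level, not the error of either level.

Held against that rule, this pair's difference changes by 0.4 kcal/mol, within the rule's 0.9 kcal/mol; at B3LYP-D3(BJ)/def2-SVP the lower reaction energy belongs to the fluoro member; at ωB97M-V/def2-TZVP the call is too close.

How often such an estimate holds was counted on some computed cases of the class; for further cases it may hold less often.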